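Let us start with what is drawn on the board. The diene `[CH2:1]=[CH:6]/[CH:2]=[CH:3]/C` has a bare methylene end, C1, and a methyl group on its other end, C3. The second molecule, `O=C1[CH:9]=[CH:8]CO1`, is a five-membered ring holding an ester group; its ring double bond is C8-C9, with the carbonyl carbon attached to C9 and the ring methylene attached to C8. On the way to `C[C@H:3]1[CH:2]=[CH:6][CH2:1][C@H:8]2COC(=O)[C@H:9]21`, C1-C8 forms and C3-C9 forms. C1-C6 drops to a single bond, C2-C3 drops to a single bond, C8-C9 drops to a single bond, and C6-C2 rises to a double bond. The reacting atoms form a ring of six at the transition state, and the approach we look at is the endo one.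

What would one say without a computer? The forecaster reasoned that the ring ester, with carbonyl and alkene locked next to each other, should be a decent partner for this diene. It expected the usual height for an ester-bearing alkene, and it thought that the ring and the methyl group on C3 would push it up somewhat. For the energy of reaction, the forecaster argued that trading two pi bonds for two sigma bonds should release a great deal of energy. It expected the newly fused rings and the lost conjugation of the carbonyl to take a small part of that back.

Now we need a convention: barriers are counted from the separated molecules; unless something else is named they are given in electronic energy, in the gas phase, at ωB97M-V/def2-TZVP//B3LYP-D3(BJ)/def2-SVP. For this saddle point we get a barrier of 19.1 kcal/mol in electronic energy above the separated molecules at ωB97M-V/def2-TZVP//B3LYP-D3(BJ)/def2-SVP in the gas phase. On the height, the blind forecast of 21.0 kcal/mol for the barrier in electronic energy above the separated molecules at ωB97M-V/def2-TZVP//B3LYP-D3(BJ)/def2-SVP in the gas phase was 1.9 kcal/mol too high, which counts as a hit. The product side comes with a reaction energy in electronic energy between the separate, relaxed molecules of the two sides at ωB97M-V/def2-TZVP//B3LYP-D3(BJ)/def2-SVP in the gas phase that comes to -39.8 kcal/mol. The blind forecast of -38.0 kcal/mol for the reaction energy in electronic energy between the separate, relaxed molecules of the two sides at ωB97M-V/def2-TZVP//B3LYP-D3(BJ)/def2-SVP in the gas phase was 1.8 kcal/mol too high, which counts as a hit.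

From where do we count? The two partners can settle into a complex on the way in, and counting from there the same saddle point has a barrier of 21.7 kcal/mol in electronic energy above the complex of the two partners at ωB97M-V/def2-TZVP//B3LYP-D3(BJ)/def2-SVP in the gas phase.

Then the level of theory, geometries untouched: with the saddle point and the minima on both sides kept as optimised at B3LYP-D3(BJ)/def2-SVP, the barrier in electronic energy above the separated molecules in the gas phase comes to 11.6 kcal/mol at B3LYP-D3(BJ)/def2-SVP, 18.4 kcal/mol at M06-2X/def2-TZVP, 18.0 kcal/mol at ωB97X-D/6-311+G(d,p), 15.3 kcal/mol at ωB97X-D/def2-SVP and 19.1 kcal/mol at ωB97M-V/def2-TZVP. Against the geometry's own level we write the shifts one under the other. In electronic energy in the gas phase, the change from B3LYP-D3(BJ)/def2-SVP to ωB97X-D/def2-SVP//B3LYP-D3(BJ)/def2-SVP raises the barrier, counted from the separated molecules, by 3.7 kcal/mol. In electronic energy in the gas phase, the change from B3LYP-D3(BJ)/def2-SVP to ωB97X-D/6-311+G(d,p)//B3LYP-D3(BJ)/def2-SVP raises the barrier, counted from the separated molecules, by 6.4 kcal/mol. And for the remaining functional, in electronic energy in the gas phase, the change from B3LYP-D3(BJ)/def2-SVP to M06-2X/def2-TZVP//B3LYP-D3(BJ)/def2-SVP raises the barrier, counted from the separated molecules, by 6.8 kcal/mol.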